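A: Begin with what the forecaster could see. It had the two drawn structures, `C=C(/C=C\C)C(C)=O` and `C=C=C[C@H](C)C(C)=O`, the list of bonds that change, the method and the medium. It had no energy, no distance and no bond order from the calculation.

B: Then read the structures to me as drawn.

A: With labels the step is `C=[C:5]([C:6](C)=O)/[CH:1]=[CH:7]\C>>C=[C:5]=[CH:1][C@H:7](C)[C:6](C)=O`. The acetyl carbon is C6. In the reactant it stands on C5, and C5 also carries a terminal methylene group. C5 is joined to C1, and C1 to C7, which bears a methyl group.

B: And what has to happen?

A: C6-C5 breaks and C6-C7 forms. C5-C1 rises to a double bond, and C1-C7 drops to a single bond. In the product C5 is the middle carbon of an allene, and C7 is a saturated stereocentre with the methyl and the acetyl group on it.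

B: So the acetyl group moves from one end of a three-carbon chain to the other. Which atoms take part at the saddle point?

A: C5, C1, C7 and C6, a ring of four reacting atoms.

B: How did the forecaster get from there to a barrier?

A: The forecaster reasoned that the migrating group has to leave a conjugated position. It thought the three-carbon fragment would take on radical or charge-separated character at the saddle point. On those two grounds it expected a barrier above that of an ordinary pericyclic rearrangement of a neutral hydrocarbon.

B: And the look of the transition state?

A: The forecaster argued that the product gives up the conjugation of the reactant for an isolated allene beside an unconjugated ketone, so that the step should cost energy. From that it expected a late transition state. It pictured C6 bridging the fragment, with the new bond expected to be somewhat tighter than the old one.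

B: Now to the calculation. Geometry before energy, please. How long is the new bond?

A: The optimised saddle point has a C6-C7 distance of 2.03 Å at the transition state, set against a C6-C7 distance of 1.54 Å at the product end of the path. On that length, the blind forecast of 2.12 Å for C6-C7 at the transition state was 0.09 Å too long, which counts as a hit.

B: And the bond that is given up?

A: It begins with a C6-C5 distance of 1.52 Å at the reactant end of the path, and the saddle point shows a C6-C5 distance of 2.00 Å at the transition state. The forecast of 2.25 Å for C6-C5 was 0.25 Å too long.

B: Distances are one measure. What do the bond orders say, and how are they defined?

A: A word on terms: by bond order is meant the Wiberg bond order in the IAO basis, by charge the IAO charge, at B3LYP-D3(BJ)/def2-SVP. In the calculation C6-C7 has made 45% of its change in bond order at the transition state, and C6-C5 has made 58% of its change in bond order. For the pair, on average the two forming and breaking bonds stand at 52% of their change in bond order.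

B: What of the two bonds of the carbon chain?

A: The chain carries a C5-C1 bond order of 1.35 and a C1-C7 bond order of 1.25. The same analysis returns a synchronicity of 0.88 at the transition state, and along the path the bonds change in one stage.

B: Where does that place the saddle point on the path?

A: As to position, the blind forecast that the transition state would be late does not hold: the transition state is central.

B: Does C6 change its charge on the way?

A: The computed charges are 0.37 e on C6 at the reactant end of the path and 0.38 e on C6 at the transition state.

B: Then the energies. State the convention.

A: The convention is this: barriers are counted from the minimum at the reactant end of the path; unless something else is named they are given in electronic energy, in the gas phase, at M06-2X/def2-TZVP//B3LYP-D3(BJ)/def2-SVP. Between the two ends the calculation finds a 10.9 kcal/mol reaction energy in electronic energy between the minima at the two ends of the path at M06-2X/def2-TZVP//B3LYP-D3(BJ)/def2-SVP in the gas phase.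

B: And how high is the climb?

A: The migration of the acetyl group meets a barrier in electronic energy above the minimum at the reactant end of the path at M06-2X/def2-TZVP//B3LYP-D3(BJ)/def2-SVP in the gas phase that comes to 77.2 kcal/mol. For the height, the blind forecast of 38.0 kcal/mol for the barrier in electronic energy above the minimum at the reactant end of the path at M06-2X/def2-TZVP//B3LYP-D3(BJ)/def2-SVP in the gas phase was 39.2 kcal/mol too low.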